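`Fc1cc(F)cc(-c2c[c:1]([O:10][CH2:2][CH:7]=[CH2:9])[cH:8][cH:3][cH:4]2)c1`

Let me look at the drawn molecule. The allyl group is attached to O10 through its methylene carbon C2. C2 is joined to C7, and C7 carries the terminal methylene C9 by a double bond. O10 is attached to the ring carbon C1. C8 is the ring carbon right next to C1, and it carries a hydrogen. The difluorophenyl group stands on the ring carbon para to C8, so it is meta to the oxygen. Here is the step as drawn: `Fc1cc(F)cc(-c2c[c:1]([O:10][CH2:2][CH:7]=[CH2:9])[cH:8][cH:3][cH:4]2)c1>>Fc1cc(F)cc(C2=C[C:1](=[O:10])[C@H:8]([CH2:9][CH:7]=[CH2:2])[CH:3]=[CH:4]2)c1`.

As drawn, from left to right, this step is a Claisen-type [3,3]-sigmatropic rearrangement of an allyl vinyl or allyl aryl ether, sulfide or amine.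

Now I read the bonds. C8-C9 forms and O10-C2 breaks. C1-O10 rises to a double bond, and so does C2-C7. C7-C9 drops to a single bond. C8-C1 and C8-C3 each drop to a single bond. C3-C4 rises to a double bond. The product ring carries a ketone at C1, and C8 holds a hydrogen and the allyl group. The transition state has six of these atoms in a chair ring: O10, C2, C7, C9, C8 and C1. C3 and C4 stand outside it.

What should this cost? The forecaster reasoned that the ring would partly give up its benzene character at the transition state. It also expected a cost for stretching the carbon-oxygen bond while the new carbon-carbon bond was still long. The forecaster judged that the difluorophenyl group was too remote to change the picture much. For the product, the forecaster reasoned that the new carbonyl and the new carbon-carbon bond would only partly repay the lost ring character. It thought the step should end uphill.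

I need a convention before any number. Energies are given in electronic energy at ωB97M-V/def2-TZVP//B3LYP-D3(BJ)/def2-SVP in the gas phase, unless something else is named, and a barrier is counted from the reactant at its lowest located minimum.

I commit to the climb. The calculation arrives at a 40.5 kcal/mol barrier in electronic energy above the reactant at its lowest located minimum at ωB97M-V/def2-TZVP//B3LYP-D3(BJ)/def2-SVP in the gas phase. The blind forecast of 34.0 kcal/mol for the barrier in electronic energy above the reactant at its lowest located minimum at ωB97M-V/def2-TZVP//B3LYP-D3(BJ)/def2-SVP in the gas phase was 6.5 kcal/mol too low.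

Where do I start the count? The minimum at the reactant end of the path is a starting point of its own, and from it the climb comes out as a 40.1 kcal/mol barrier in electronic energy above the minimum at the reactant end of the path at ωB97M-V/def2-TZVP//B3LYP-D3(BJ)/def2-SVP in the gas phase.

Now I hold the geometries and turn to the level. With the saddle point and the minima on both sides kept as optimised at B3LYP-D3(BJ)/def2-SVP, the barrier in electronic energy above the reactant at its lowest located minimum in the gas phase comes to 34.7 kcal/mol at B3LYP-D3(BJ)/def2-SVP, 32.7 kcal/mol at B3LYP-D3(BJ)/6-31G(d), 37.8 kcal/mol at PBE0-D3(BJ)/def2-SVP, 40.6 kcal/mol at ωB97X-D/def2-TZVP and 40.5 kcal/mol at ωB97M-V/def2-TZVP.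

I take the shifts one by one. Going from B3LYP-D3(BJ)/def2-SVP to B3LYP-D3(BJ)/6-31G(d)//B3LYP-D3(BJ)/def2-SVP, in electronic energy in the gas phase, lowers the barrier, counted from the reactant at its lowest located minimum, by 2.0 kcal/mol. Next, going from B3LYP-D3(BJ)/def2-SVP to PBE0-D3(BJ)/def2-SVP//B3LYP-D3(BJ)/def2-SVP, in electronic energy in the gas phase, raises the barrier, counted from the reactant at its lowest located minimum, by 3.2 kcal/mol. Last, going from B3LYP-D3(BJ)/def2-SVP to ωB97X-D/def2-TZVP//B3LYP-D3(BJ)/def2-SVP, in electronic energy in the gas phase, raises the barrier, counted from the reactant at its lowest located minimum, by 5.9 kcal/mol.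

Where the step lands is my final question. The path ends at an 11.1 kcal/mol reaction energy in electronic energy between the minima at the two ends of the path at ωB97M-V/def2-TZVP//B3LYP-D3(BJ)/def2-SVP in the gas phase. The geometry's own level gives a 12.5 kcal/mol reaction energy in electronic energy between the minima at the two ends of the path at B3LYP-D3(BJ)/def2-SVP in the gas phase. The separate molecules give a 9.6 kcal/mol reaction energy in electronic energy between the separate, relaxed molecules of the two sides at ωB97M-V/def2-TZVP//B3LYP-D3(BJ)/def2-SVP in the gas phase. On the energy of the whole step, the blind forecast of 10.0 kcal/mol for the reaction energy in electronic energy between the separate, relaxed molecules of the two sides at ωB97M-V/def2-TZVP//B3LYP-D3(BJ)/def2-SVP in the gas phase was 0.4 kcal/mol too high, which counts as a hit.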